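A student asks: how far does the barrier of this step shift between two kinds of calculation, and what should I allow for on the next step of its kind?

Look at which groups sit on the reacting atoms in the step as drawn: `C[N:7](C)[C:9][CH2:4]Oc1ccccc1>>C[N:7](C)/[CH:9]=[CH:4]/Oc1ccccc1`. As drawn, from left to right, this step is a 1,2-shift of hydrogen in a singlet carbene.

Start with the reactant, a neutral molecule with no formal charge on any atom. C9 is the carbene carbon. It carries two substituents and no hydrogen: the dimethylamino group, bound through N7, and the carbon C4. N7 bears two methyl groups besides its bond to C9. Next door, C4 is a methylene carbon with four bonds: to C9, to the oxygen of a phenoxy group, to H4 and to one other hydrogen. That oxygen carries an unsubstituted phenyl ring of six carbons. Between C4 and C9 the drawing has a single bond.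

Now read across the arrow. H4 is the atom that moves: H4-C4 breaks and H4-C9 forms, in the same step. C4-C9 rises to a double bond. The two methyl groups and the phenyl ring take no part in these changes. The product is an alkene with the dimethylamino group on C9 and the phenoxy group on C4, each of these two carbons now bearing one hydrogen, and the drawing places the two groups on opposite sides of the double bond.

The geometries come from B3LYP-D3(BJ)/def2-SVP; the barriers, electronic energies in the gas phase, count from the reactant at its lowest located minimum. Between B3LYP/def2-SVP and B3LYP-D3(BJ)/def2-SVP this step's barrier moves by +2.1 kcal/mol: from 32.0 kcal/mol to 34.1 kcal/mol. Eight of ten of the 117 steps of its class computed alike show a move between 0.0 kcal/mol and +1.3 kcal/mol, with a median of +0.3 kcal/mol: this step lies over the upper end of that span. The class's median move, +0.3 kcal/mol, is small: what counts on a next step of this class computed alike is the allowance: the barrier at B3LYP/def2-SVP with the median added came within 1.0 kcal/mol of the barrier at B3LYP-D3(BJ)/def2-SVP in eight of ten or more of these steps. For this step the sum is 32.3 kcal/mol and the barrier at B3LYP-D3(BJ)/def2-SVP 34.1 kcal/mol: 1.8 kcal/mol apart, outside the allowance; taken as it is, the barrier at B3LYP/def2-SVP misses that at B3LYP-D3(BJ)/def2-SVP by 2.1 kcal/mol; this step is one of the 117 steps counted.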